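`[CH3:1][OH:3].Fc1cc(F)cc(C[CH:2]=[O:8])c1`

We have four bonds to deal with on this board: H1-C2 and H3-O8 form, H1-C1 and O3-H3 break, in the reaction `[CH3:1][OH:3].Fc1cc(F)cc(C[CH:2]=[O:8])c1>>[CH2:1]=[O:3].Fc1cc(F)cc(C[CH2:2][OH:8])c1`. Let us read the two sides slowly, one atom at a time. On the left stands `[CH3:1][OH:3]`, with one carbon, C1, and one oxygen, O3, joined by a single bond. C1 carries H1 and two further hydrogens, and O3 carries H3. Beside it stands `[O:8]=[CH:2]Cc1cc(F)cc(F)c1`. Its C2 is double-bonded to O8, carries one hydrogen of its own, and is joined through a methylene group to a benzene ring with two fluorine atoms, both meta to that methylene group. On the right stand `[CH2:1]=[O:3]` and `[OH:8][CH2:2]Cc1cc(F)cc(F)c1`. C1 keeps its two further hydrogens and C1-O3 rises to a double bond, with O3 now bare of hydrogen. C2 now holds the former H1, O8 now holds the former H3, and C2-O8 drops to a single bond. H1 passes from carbon to carbon, H3 from oxygen to oxygen. The ring, its fluorine atoms and the methylene group hold none of the four bonds on our list.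

The step drawn here, read from left to right, is an uncatalysed transfer of two hydrogens from an alcohol to a carbonyl group. The path runs in one stage.

Before we walk along it, we write two conventions at the corner of the board. Barriers are counted from the complex of the two partners; unless something else is named they are given in electronic energy, in the gas phase, at B3LYP-D3(BJ)/def2-SVP. Bond orders are Wiberg bond orders in the IAO basis.

We keep H1 and H3 in view the whole way, along with the four heavy atoms they leave and join: C1, O3, C2 and O8. Look at H1 and H3: at 6% of the stretch of the path in which the bonds change the electronic energy at B3LYP-D3(BJ)/def2-SVP in the gas phase is 11.8 kcal/mol above the complex of the two partners, with H1-C2 at 1.89 Å (bond order 0.06), H3-O8 at 1.62 Å (0.11), H1-C1 at 1.11 Å (0.89), O3-H3 at 0.97 Å (0.76).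

Where does the transition state lie? The transition state lies at 51% of the stretch of the path in which the bonds change.

How high is that saddle point? The calculation finds a barrier of 30.8 kcal/mol in electronic energy above the complex of the two partners at B3LYP-D3(BJ)/def2-SVP in the gas phase. Beside it stands a barrier of 36.9 kcal/mol in electronic energy above the complex of the two partners at ωB97M-V/def2-TZVP//B3LYP-D3(BJ)/def2-SVP in the gas phase.

How far have the bond changes come there? Judged by how far the bond changes have come at the transition state, 51% on average (under 40% early, over 60% late), the transition state is central; the per cent of the stretch says where it lies on the way, which is another measure.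

Now we read H1 at C2 and H3 at O8, where at 95% of the stretch of the path in which the bonds change the electronic energy at B3LYP-D3(BJ)/def2-SVP in the gas phase is 13.6 kcal/mol above the complex of the two partners, with H1-C2 at 1.11 Å (bond order 0.88), H3-O8 at 0.98 Å (0.76), H1-C1 at 1.88 Å (0.06), O3-H3 at 1.61 Å (0.11). The point at 95% of that stretch is not the path's end: its energy stands 10.6 kcal/mol above the minimum at the product end of the path. The calculation gives a reaction energy in electronic energy between the minima at the two ends of the path at B3LYP-D3(BJ)/def2-SVP in the gas phase that comes to 3.0 kcal/mol.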